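In the reaction as drawn, `Clc1cccc([C:7]([CH:8]=[C:2]=[O:4])=[O:9])c1.C[C:6](C(F)(F)F)=[O:5]>>C[C@:6]1(C(F)(F)F)[O:9][C:7](c2cccc(Cl)c2)=[CH:8][C:2](=[O:4])[O:5]1`, a chlorophenyl ring with its chlorine meta to the point of attachment sits on C7, which holds O9 as a ketone oxygen. The neighbouring C8 bears one hydrogen and links C7 to C2, the ketene carbon, which holds O4. In the other molecule, trifluoroacetone, C6 bears a methyl group and a trifluoromethyl group and holds O5 as its carbonyl oxygen. The step drawn here, read from left to right, is a [4+2] cycloaddition of an alpha-oxoketene with a carbonyl compound to a 1,3-dioxin-4-one.

The oxoketene supplies the chain of four atoms O9, C7, C8 and C2, and the trifluoroacetone supplies the pair C6 and O5. The trifluoromethyl group stands directly on a reacting atom, whereas the chlorine stands on the aryl ring, outside the set of reacting atoms. Neither molecule carries a formal charge as drawn, and every atom of both reappears in the product. Two bonds form: O9 closes onto C6 in the new bond O9-C6, and O5 closes onto C2 in the new bond C2-O5. Within the chain, O9-C7 drops to a single bond, C7-C8 rises to a double bond and C8-C2 drops to a single bond. C6-O5 also drops to a single bond. What is new in the product is a six-membered ring of C6, O9, C7, C8, C2 and O5. In it, C6 is a stereocentre bearing two ring oxygens beside its methyl and trifluoromethyl groups, C7 bears O9 and the aryl ring on a carbon-carbon double bond, and C2 bears O4 and O5 as an ester group.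

Counted from the complex of the two partners: electronic energies, gas phase, geometries from B3LYP-D3(BJ)/def2-SVP throughout. From the separated molecules this step's barrier at B3LYP/def2-SVP reads 2.7 kcal/mol; they first bind to a complex 3.9 kcal/mol below them, and from that complex the barriers here are counted. The depth of the complex is no sharp number here: in a double-zeta basis close partners borrow each other's basis functions, and that lowers both the complex and the transition state by a few kcal/mol against the separated molecules. Between B3LYP/def2-SVP and B3LYP-D3(BJ)/def2-SVP this step's barrier moves by -1.4 kcal/mol: from 6.6 kcal/mol to 5.2 kcal/mol. Eight of ten of the 248 steps of its class computed alike show a move between -1.7 kcal/mol and +1.4 kcal/mol, with a median of -0.7 kcal/mol: this step lies inside that span. What to allow for on a next step of this class computed alike: 2.1 kcal/mol around the barrier at B3LYP/def2-SVP with the class's median added, as in eight of ten or more of these steps. On this step itself 6.6 kcal/mol with the median added gives 5.9 kcal/mol, 0.7 kcal/mol from the 5.2 kcal/mol at B3LYP-D3(BJ)/def2-SVP: within that allowance; taken as it is, the barrier at B3LYP/def2-SVP misses that at B3LYP-D3(BJ)/def2-SVP by 1.4 kcal/mol; this step is itself among the 248 steps counted.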